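Which groups sit on the reacting atoms of `[CH3:7][OH:6].COC[C:2](c1ccc(F)cc1)=[O:5]>>[CH2:7]=[O:6].COC[C@H:2](c1ccc(F)cc1)[OH:5]`? As drawn, from left to right, this step is an uncatalysed transfer of two hydrogens from an alcohol to a carbonyl group.

What does the carbonyl carbon carry? In `COC[C:2](=[O:5])c1ccc(F)cc1`, C2 is double-bonded to O5 and bears two carbon groups: a phenyl ring with a fluorine para to C2, and a methylene that carries a methoxy group. C2 bears no hydrogen as drawn, and O5 bears nothing beyond C2.

What stands on the alcohol side? `[CH3:7][OH:6]` is methanol. Its carbon, C7, bears three hydrogens, H7 among them, and the oxygen O6, which bears H6. No further group stands on C7 or O6.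

Which hydrogen goes where? H7 passes from C7 to C2, and H6 passes from O6 to O5. Two bonds form, H7-C2 and H6-O5, and two break, H7-C7 and O6-H6.

What becomes of the two carbon-oxygen bonds? C7-O6 rises to a double bond. C2-O5 drops to a single bond. No carbon-carbon bond forms or breaks in this step, and the two molecules stay separate on the right of the arrow.

What is new in the products? `[CH2:7]=[O:6]` is formaldehyde, with two hydrogens left on C7. `COC[C@@H:2]([OH:5])c1ccc(F)cc1` is a secondary alcohol: C2 now bears the former H7 and the hydroxyl oxygen O5 beside its two carbon groups. These four different groups make C2 a stereocentre, drawn with one configuration.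

Electronic energies in the gas phase, barriers from the separated molecules; both levels on geometries from B3LYP-D3(BJ)/def2-SVP. From B3LYP/def2-SVP to B3LYP-D3(BJ)/def2-SVP this step's barrier goes from 26.9 kcal/mol to 22.9 kcal/mol: by -4.0 kcal/mol. Of its class 51 steps are computed alike: for them that move has a median of -5.2 kcal/mol, and eight of ten lie between -6.9 kcal/mol and -4.1 kcal/mol: this step lies over the upper end of that span. Add the class's median to a barrier at B3LYP/def2-SVP: in eight of ten or more of these steps the sum lay within 1.7 kcal/mol of the barrier at B3LYP-D3(BJ)/def2-SVP; on a next step of the class allow for as much. On this step itself 26.9 kcal/mol with the median added gives 21.7 kcal/mol, 1.2 kcal/mol from the 22.9 kcal/mol at B3LYP-D3(BJ)/def2-SVP: within that allowance; the allowance is the longer of the span's two sides, so a step beyond the span's nearer end can still lie within the allowance; taken as it is, the barrier at B3LYP/def2-SVP misses that at B3LYP-D3(BJ)/def2-SVP by 4.0 kcal/mol; this step is one of the 51 steps counted. With the geometries unchanged, a better level, ωB97M-V/def2-TZVP, gives this step a barrier of 31.7 kcal/mol.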